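A: The first reaction is `O=[CH:3][CH2:6][C@H:8]1CN1>>C1N[C:8]1=[CH2:6].O=[CH2:3]`, and the second reaction is `O=[CH:9][CH2:12][CH2:7]/[CH:10]=N\O>>[CH2:12]=[CH2:7].O=[CH:9]/[CH:10]=N\O`.

B: Start at C8.

A: C8 is a carbon of an aziridine, a ring of three atoms made up of C8, an unlabelled methylene carbon and a nitrogen that carries one hydrogen. Besides its two ring bonds, C8 bears H8 and the chain carbon C6. C6 is a methylene group, and it joins C8 to C3, the carbon of an aldehyde group. So one molecule goes in: an aziridine with a two-carbon aldehyde arm on C8, and C8 is drawn as a stereocentre.

B: Follow H8 and the aldehyde carbon C3.

A: C8-H8 breaks and C3-H8 forms, which carries H8 from the ring carbon over to the aldehyde carbon. C3-C6 breaks in the same step. C6-C8 rises to a double bond. At the transition state C3, H8, C8 and C6 make up a ring of four atoms.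

B: Name what leaves the arm with C3.

A: C3 leaves with its oxygen, its own hydrogen and H8. That is formaldehyde, with the old aldehyde carbon now bearing two hydrogens. What remains is the aziridine, its ring intact, with a methylene group joined to C8 by a double bond outside the ring. C8 now has three neighbours, and the stereocentre of the starting molecule is gone.

B: The ring nitrogen and the ring methylene stand outside the labels.

A: Their bonds are drawn the same on both sides of the arrow, and the carbon-oxygen double bond on C3 stands on both sides too.

B: Then the computed path of the aziridine with its aldehyde arm, through the ring of C3, H8, C8 and C6.

A: All barriers here stand at ωB97M-V/def2-TZVP on geometries from B3LYP-D3(BJ)/def2-SVP in the gas phase; each barrier is counted from the minimum at the reactant end of the path. Zero-point and thermal terms come from a frequency calculation at B3LYP-D3(BJ)/def2-SVP, at 298.15 K. For the first reaction, in kcal/mol: 85.5 in electronic energy, 81.4 with zero-point energy, 81.2 as an enthalpy, 82.2 as a free energy (harmonic, 1 atm), 81.8 as a free energy (low modes after Grimme, 1 M).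

B: Move on to C9 and C10.

A: Here too one molecule goes in, an open chain of four carbons with no ring anywhere. C9 at one end is an aldehyde carbon. C10 at the other end is the carbon of an oxime, double-bonded to a nitrogen that carries a hydroxyl group. Between them stand two methylene groups, C12 on the aldehyde side and C7 on the oxime side. The chain runs C9, C12, C7, C10.

B: Take the bonds at the two methylene groups, C12 and C7.

A: C12-C9 breaks, and C7-C10 breaks. C12-C7, a single bond in the chain, rises to a double bond. C9-C10 forms between the two chain ends. At the transition state C9, C10, C7 and C12 make up a ring of four atoms.

B: Say where the hydrogens on C12 and C7 end up.

A: They stay on their carbons. C12 and C7 leave the chain as ethene, two methylene groups joined by the double bond. The two end carbons remain, now bonded to each other, and make a two-carbon molecule with an aldehyde group on C9 and the oxime on C10. The carbon-nitrogen double bond and the hydroxyl group of the oxime stand on both sides of the arrow unchanged.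

B: C9 keeps its oxygen and its hydrogen.

A: Yes, the aldehyde group on C9 comes through whole and trades C12 for C10 as its carbon neighbour. C10 in the same way trades C7 for C9.

B: Then the computed path of the oxime chain, through the ring of C9, C10, C7 and C12.

A: The second reaction's barrier in kcal/mol: electronic energy 84.5; with zero-point energy 81.9; enthalpy 81.6; free energy (harmonic, 1 atm) 83.0; free energy (low modes after Grimme, 1 M) 82.5.

A: With the aziridine aldehyde beside the oxime chain, one or more of the bonds that form or break in the first reaction end at a hydrogen atom, in the second reaction none does; both start from one molecule and end as more than one; the two are paired because their electronic barriers lie within 5.0 kcal/mol, their heavy atoms within three, they share no molecule and are not of one class.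

B: Read both drawings again, bond by bond, from the aldehyde group.

A: The count of changes runs alike: in each drawing two bonds break, one bond forms and one carbon-carbon bond rises to a double bond. In each the reacting atoms make a ring of four at the transition state, and an aldehyde carbon is one of those four. The atoms of that ring are another matter: three carbons and a hydrogen in the first reaction, four carbons in the second. The aldehyde carbon of the first reaction ends with a new hydrogen neighbour, and that of the second with a new carbon neighbour. The new double bond stays on the aziridine ring in the first reaction and leaves as ethene in the second. The first starting molecule has a ring and a ring nitrogen, and the second has an open chain and an oxime. Each drawing counts seven bonds to hydrogen on the left of the arrow and seven on the right.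

B: Go back to the left side of each arrow, with the aldehyde group in each.

A: Moving the standard state from 1 atm to 1 M leaves both free-energy barriers as they are: in each reaction one species goes in and one saddle point comes out. Apart from the standard state, the last step moves the first reaction's barrier by -0.4 and the second's by -0.5 kcal/mol: the low modes' treatment after Grimme. In electronic energy and in free energy (low modes after Grimme, 1 M) alike the two barriers lie within 1.0 kcal/mol of each other. Step by step, the first reaction's barrier less the second's changes by -1.5 with zero-point energy, by +0.1 on the way to enthalpy, by -0.4 on the way to free energy and by +0.1 kcal/mol in the last step: together -1.7 kcal/mol, from +1.0 kcal/mol in electronic energy to -0.7 kcal/mol in free energy (low modes after Grimme, 1 M); a plus raises the first reaction's barrier against the second's. The largest of the four parts is that of zero-point energy; among pairs of this kind (a hydrogen at the changing bonds in one reaction alone; both from one molecule to more than one) drawn as this one is, computed alike, in which one step leads at all, it is that step in 81 of every 100. Adding zero-point energy moves the first reaction's barrier by -4.1 and the second reaction's by -2.6 kcal/mol: the first reaction's step is the lower by 1.5 kcal/mol.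

B: C8-H8 stands on the aziridine ring, where it joins the ring carbon C8 to H8, next to the arm that carries the aldehyde group.

A: Above 2,500 cm-1 the first reaction has seven modes in the reactant and six at the saddle point, the second seven and seven; in both the first count equals the number of bonds to hydrogen atoms; C8-H8, the one bond to hydrogen that breaks in the first reaction, stands beside one such mode that is missing at its saddle point; the second reaction has no bond to hydrogen that breaks and keeps every such mode. Across the bonds to hydrogen and everything else, of the two zero-point steps the modes above 2,500 cm-1 give -4.1 in the first reaction and +0.7 kcal/mol in the second, 4.8 kcal/mol apart, the lower in the first reaction; all other modes together give 0.0 in the first and -3.3 kcal/mol in the second. For the aziridine aldehyde and the oxime chain, in this pair, as in 82 of 100 of its kind, the lower zero-point step is that of the reaction with a hydrogen among the atoms whose bonds form or break; here every pair of the kind is counted, whichever step leads, and only the two zero-point steps are compared. In the first reaction one stretch of a bond to hydrogen, a mode above 2,500 cm-1, is there in the reactant and not at the saddle point: that of the bond that breaks; its zero-point energy comes off the barrier; of the 4.8 kcal/mol that the modes above 2,500 cm-1 put between the two zero-point steps, all other modes together take back 3.3 kcal/mol.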